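In `O=[CH:6][NH:9]C[C:2](O)=[O:8]` the nitrogen N9 bears a formyl group, whose carbon is C6, and a methylene group, and it carries one hydrogen. Besides N9, C6 holds a doubly bonded oxygen and a hydrogen, and N9-C6 is the amide bond of the molecule. The methylene carbon is joined in turn to C2, the carbon of a carboxylic acid group, and C2 carries a hydroxyl group and the doubly bonded oxygen O8. N9 and C2 are thus separated by the methylene carbon alone. The reaction as drawn is `O=[CH:6][NH:9]C[C:2](O)=[O:8]>>O=[CH:6][O:8][C@:2]1(O)C[NH:9]1`. Steps of two public data sets, computed anew, with the same pattern of forming, breaking and order-changing bonds between the same elements make up its class. Two bonds form in this step and one breaks. The new bond N9-C2 joins the nitrogen to the acid carbon, and the new bond C6-O8 joins the formyl carbon to an oxygen of the acid group. N9-C6 breaks, which takes the formyl group off the nitrogen and places it on O8. C2-O8 drops to a single bond. The hydroxyl group on C2, the doubly bonded oxygen and the hydrogen on C6, and the hydrogen on N9 stay in place, as none of their bonds stands among those that change. At the saddle point the reacting atoms form a ring of four atoms: N9, C2, O8 and C6. The product `O=[CH:6][O:8][C@:2]1(O)C[NH:9]1` holds a new three-membered ring made up of C2, the methylene carbon and N9, and C2 now bears the hydroxyl group and a formyloxy group attached through O8. As drawn, C2 is a stereocentre in the product.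

Geometries from B3LYP-D3(BJ)/def2-SVP; on them electronic energies in the gas phase, barriers from the minimum at the reactant end of the path. Between M06-2X/def2-TZVP and ωB97M-V/def2-TZVP this step's barrier moves by +0.9 kcal/mol: from 72.5 kcal/mol to 73.4 kcal/mol. Over 96 steps of the class, computed alike, that change has a median of -0.6 kcal/mol; its middle eight tenths run from -2.4 kcal/mol to +0.5 kcal/mol: this step lies over the upper end of that span. The barrier at M06-2X/def2-TZVP with the class's median added came within 1.8 kcal/mol of the barrier at ωB97M-V/def2-TZVP in eight of ten or more of these steps: allow for as much on a next step of the class. For this step too the sum came within the allowance: 71.9 kcal/mol, 1.5 kcal/mol from its barrier at ωB97M-V/def2-TZVP; that allowance is the span's longer side: a step can lie beyond the nearer end of the span and within the allowance; with nothing added the two barriers lie 0.9 kcal/mol apart; this step is one of the 96 steps counted.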